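`COc1ccc(/[N:1]=[CH:6]/[CH:8]=[C:9](C)[CH3:7])cc1>>COc1ccc([NH:1]/[CH:6]=[CH:8]\[C:9](C)=[CH2:7])cc1`

`C[C:9]([CH3:7])=[CH:8]/[CH:6]=[N:1]/c1ccc([N+](=O)[O-])cc1>>C[C:9](=[CH2:7])/[CH:8]=[CH:6]\[NH:1]c1ccc([N+](=O)[O-])cc1`

Read from left to right, both reactions drawn here are of one class: each is a [1,5] sigmatropic shift of hydrogen from a methyl group, cis to the imine carbon and facing the lone pair of nitrogen, to the nitrogen of a 1-azadiene, giving a dienamine.

One group is swapped between the two structures, and it is the group on N1: the 4-methoxyphenyl member has a 4-methoxyphenyl ring there, and the 4-nitrophenyl member has a 4-nitrophenyl ring. The rest of the drawing is the same in both. Each starting molecule is an imine with a carbon-carbon double bond attached. N1 is double-bonded to C6, C6 is joined to C8, and C8 is double-bonded to C9. C9 carries two methyl groups, and C7 is the carbon of one of them, with H7 among its hydrogens.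

In both reactions, H7-N1 forms and H7-C7 breaks. Along the chain, C6-N1 drops to a single bond, C8-C6 rises to a double bond, C9-C8 drops to a single bond and C7-C9 rises to a double bond.

The changed ring sits directly on N1, an atom that gains a bond. Within that ring, the methoxy or nitro group stands on the carbon opposite the one bonded to N1, and no ring bond is drawn as changing.

The products are the two dienamines. N1 now bears the former H7, its ring and C6. C8-C6 is drawn with N1 and C9 cis to each other, C7 is a methylene end on C9, and the second methyl group stays on C9.

The geometries come from the gas phase for both media; the barriers are given in electronic energy, all of them at B3LYP-D3(BJ)/def2-SVP; two barriers that lie 1.0 kcal/mol or less apart count as too close to call; both members' barriers are counted from the reactant at its lowest located minimum.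

In the gas phase the calculation gives 25.8 kcal/mol for the 4-methoxyphenyl member and 24.7 kcal/mol for the 4-nitrophenyl member; the 4-nitrophenyl member's is the lower by 1.1 kcal/mol.

In a conductor-like polarizable continuum model of acetonitrile, the 4-methoxyphenyl member has a barrier of 26.3 kcal/mol and the 4-nitrophenyl member one of 24.6 kcal/mol; between the two lies a gap of 1.7 kcal/mol, the 4-nitrophenyl member being the lower.

With the change of medium the 4-methoxyphenyl member's barrier moves by +0.5 kcal/mol and the 4-nitrophenyl member's by -0.1 kcal/mol; with its sign, as the 4-nitrophenyl member's barrier less the 4-methoxyphenyl member's, the gap reads -1.1 kcal/mol and then -1.7 kcal/mol: a move of 0.6 kcal/mol.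

Among 163 counted pairs that 135 reactions of the class form, the same change of medium moves a barrier by 0.5 kcal/mol in the median and a pair's gap by 0.4 kcal/mol, sizes without sign; eight of ten gaps move by 1.0 kcal/mol or less; the order that is called in the gas phase, in 91 pairs, stands in the conductor-like model of acetonitrile in 85, is turned round in none and is too close to call in 6; this pair is among those counted.

If a further pair of this class is in question, the gap in the gas phase stands for the gap in the conductor-like model of acetonitrile, give or take 1.0 kcal/mol in eight cases of ten; the barriers themselves move somewhat further: 0.5 kcal/mol in the median against 0.4 kcal/mol, less than twice as far; these numbers are on the change of medium alone, not on how true the continuum model is.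

With 0.6 kcal/mol, the move of this pair's gap lies within the allowance of 1.0 kcal/mol; and the order stands: the lower barrier is the 4-nitrophenyl member's in the gas phase and in the conductor-like model of acetonitrile.

How often such an estimate holds was counted on some computed cases of the class; for further cases it may hold less often.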